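`C[C@@:6]1(c2ccccc2F)[CH:1]=[CH:9][CH2:2]1`

The bonds to follow are C6-C2, C6-C1, C9-C2 and C1-C9, in this reaction as drawn: `C[C@@:6]1(c2ccccc2F)[CH:1]=[CH:9][CH2:2]1>>C/[C:6](c1ccccc1F)=[CH:1]/[CH:9]=[CH2:2]`. As drawn, from left to right, this step is an electrocyclic ring opening of a cyclobutene.

The reactant, `C[C@@:6]1(c2ccccc2F)[CH:1]=[CH:9][CH2:2]1`, has a ring of four carbons, running C6, C1, C9, C2 and back to C6. C1 and C9 are the two alkene carbons, joined by the ring's double bond, and each carries one hydrogen. C2 is a methylene carbon, bonded to C9 on one side and to C6 on the other. C6 is a quaternary stereocentre: within the ring it is bonded to C1 and C2, and outside the ring it carries a methyl group and an ortho-fluorophenyl group. Every substituent of the ring therefore sits on C6. The fluorine stands on the aryl carbon next to the one bonded to C6.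

One bond has to be broken: C6-C2 breaks. No new pair of atoms becomes bonded. The other three bonds are all ones the ring already has or gives up in order. C6-C1 rises to a double bond. C9-C2 rises to a double bond. C1-C9 drops to a single bond.

The product, `[CH2:2]=[CH:9]/[CH:1]=[C:6](/C)c1ccccc1F`, is an open-chain conjugated diene with no ring of four carbons left. C6 now carries the methyl group, the aryl group and a double bond to C1, and its stereocentre is gone. C2 is now a terminal methylene end. As drawn, the methyl group and C9 stand trans across the new C6-C1 double bond.

In this class one molecule passes through the saddle point; level, geometries and harmonic frequencies: B3LYP-D3(BJ)/def2-SVP, gas phase; both barriers count from the reactant at its lowest located minimum. The energy that vibrations keep at absolute zero, the zero-point energy, differs between starting point and saddle point: that difference is added. The barrier goes from 34.0 kcal/mol in electronic energy to 31.8 kcal/mol with zero-point energy: by -2.2 kcal/mol. In the 208 reactions counted for this class the median correction is -1.8 kcal/mol, four in five from -2.1 kcal/mol to -1.6 kcal/mol. For a further reaction of the class: its electronic barrier less 1.8 kcal/mol, margin 0.3 kcal/mol: enough in at least four of five counted reactions. Here: 34.0 kcal/mol less 1.8 kcal/mol leaves 32.2 kcal/mol, against 31.8 kcal/mol computed: 0.4 kcal/mol apart, outside the margin.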